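How high is the barrier of the step `O=C/[C:7](=[CH:1]\CCC[CH:9]=[CH2:4])[CH:2]=[CH2:6]>>O=C[C:7]1=[CH:2][CH2:6][CH2:4][C@@H:9]2CCC[C@H:1]21`, how does the quoted number depend on the level of theory, and where does the step lead?

In the reactant, C7 carries the aldehyde group and is bonded to C1 and C2. C2 bears the methylene end C6. C1 carries a chain of three methylene groups that ends at C9, and C9 is double-bonded to the methylene end C4.

The step drawn here, read from left to right, is an intramolecular Diels-Alder reaction.

C1-C9 and C6-C4 are the new bonds. C7-C2 rises to a double bond, while C1-C7, C2-C6 and C9-C4 each drop to a single bond. The product holds a six-membered ring fused to a five-membered ring, and the aldehyde group stays on C7. In the calculation the saddle point has a trans ring fusion.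

From the structures one would expect a poor electronic match, since the aldehyde group should be a weak activator and the alkene should be unactivated. The forecaster reasoned that the barrier would sit near that of a plain diene with a plain alkene, lowered somewhat by the chain holding the partners close. It argued that the diene would have to adopt its s-cis arrangement, and that this cost would add to the barrier. For the reaction energy, the forecaster reasoned that turning two pi bonds into two new single bonds would release energy. It expected lost conjugation, the trans ring junction and eclipsing in the five-membered ring to give part of that back.

Unless something else is named, an energy here is an electronic energy at ωB97M-V/def2-TZVP on geometries from B3LYP-D3(BJ)/def2-SVP in the gas phase and a barrier is counted from the reactant at its lowest located minimum.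

The calculation gives the step a barrier of 22.4 kcal/mol at ωB97M-V/def2-TZVP//B3LYP-D3(BJ)/def2-SVP in the gas phase, in electronic energy, above the reactant at its lowest located minimum.

The blind forecast of 25.0 kcal/mol for the barrier in electronic energy above the reactant at its lowest located minimum at ωB97M-V/def2-TZVP//B3LYP-D3(BJ)/def2-SVP in the gas phase lies 2.6 kcal/mol over the calculated value.

The quoted number also depends on the method applied to fixed structures. One set of structures, the saddle point and the minima on both sides as optimised at B3LYP-D3(BJ)/def2-SVP, gives a barrier in electronic energy above the reactant at its lowest located minimum in the gas phase of 18.1 kcal/mol at B3LYP-D3(BJ)/def2-SVP, 19.8 kcal/mol at B3LYP-D3(BJ)/def2-TZVP, 21.8 kcal/mol at M06-2X/def2-TZVP, 23.0 kcal/mol at ωB97X-D/6-311+G(d,p) and 22.4 kcal/mol at ωB97M-V/def2-TZVP.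

Each of these values can be set beside the one from the method that produced the geometries. Set against B3LYP-D3(BJ)/def2-SVP, B3LYP-D3(BJ)/def2-TZVP//B3LYP-D3(BJ)/def2-SVP raises the barrier, counted from the reactant at its lowest located minimum, by 1.7 kcal/mol; both barriers are in electronic energy in the gas phase. Next in this comparison, set against B3LYP-D3(BJ)/def2-SVP, M06-2X/def2-TZVP//B3LYP-D3(BJ)/def2-SVP raises the barrier, counted from the reactant at its lowest located minimum, by 3.7 kcal/mol; both barriers are in electronic energy in the gas phase. Finally, set against B3LYP-D3(BJ)/def2-SVP, ωB97X-D/6-311+G(d,p)//B3LYP-D3(BJ)/def2-SVP raises the barrier, counted from the reactant at its lowest located minimum, by 4.9 kcal/mol; both barriers are in electronic energy in the gas phase.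

Beyond the saddle point, the path runs on to the fused product.

The same path shows a reaction energy of -39.0 kcal/mol at B3LYP-D3(BJ)/def2-SVP in the gas phase, in electronic energy, between the minima at the two ends of the path.

The step has a reaction energy of -42.7 kcal/mol at ωB97M-V/def2-TZVP//B3LYP-D3(BJ)/def2-SVP in the gas phase, in electronic energy, between the minima at the two ends of the path.

The calculation also yields a reaction energy of -42.6 kcal/mol at ωB97M-V/def2-TZVP//B3LYP-D3(BJ)/def2-SVP in the gas phase, in electronic energy, between the reactant and the product, each at its lowest located minimum.

The blind forecast of -33.0 kcal/mol for the reaction energy in electronic energy between the reactant and the product, each at its lowest located minimum at ωB97M-V/def2-TZVP//B3LYP-D3(BJ)/def2-SVP in the gas phase lies 9.6 kcal/mol over the calculated value.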